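`CC(=O)/[CH:1]=[N+:9](\C)[CH2-:6].C[CH:3]=[CH2:5]>>CC(=O)[C@H:1]1[N:9](C)[CH2:6][CH2:5][C@H:3]1C`

`CC/[CH:1]=[N+:9](\C)[CH2-:6].C[CH:3]=[CH2:5]>>CC[C@H:1]1[N:9](C)[CH2:6][CH2:5][C@H:3]1C`

The two reactions shown share their class: either one, taken from left to right as drawn, is a 1,3-dipolar cycloaddition of an azomethine ylide to an alkene.

The acetyl member and the ethyl member differ in one group, the one on C1: an acetyl group in the acetyl member, an ethyl group in the ethyl member. On the left-hand side of each stand two separate molecules. One is the ylide, in which N9 bears a formal positive charge, a methyl group and a double bond to C1, and is singly bonded to C6, a methylene end with a formal negative charge. The other is propene, with its double bond between C5 and C3, which bears a methyl group. On the right-hand side of each stands one neutral molecule, a pyrrolidine whose ring of five atoms runs C1, C3, C5, C6, N9. The right-hand side has two bonds that the left-hand side has not: C1-C3 forms and C6-C5 forms. C3-C5 drops to a single bond, and C1-N9 drops to a single bond. No pair of atoms bonded on the left-hand side is unbonded on the right-hand side. The changed group sits on C1 on each side, an atom whose bonds change: its attached carbon is bonded directly to C1 in the ylide and in the ring product alike.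

Lower means further towards the negative; at 1.0 kcal/mol or less apart, two reaction energies are too close to call; neither the kind of energy nor the medium changes: each number is an electronic reaction energy in the gas phase; a reaction energy is, for both members, the difference between the separate, relaxed molecules of the two sides, left-hand side subtracted from right-hand side; reactants and products keep the structures optimised at B3LYP-D3(BJ)/def2-SVP, at whichever level their energy is computed. At M06-2X/def2-TZVP the reaction energy of the acetyl member is -55.3 kcal/mol and that of the ethyl member -73.4 kcal/mol, so that the ethyl member lies 18.1 kcal/mol lower. The acetyl member has a reaction energy of -60.0 kcal/mol at ωB97M-V/def2-TZVP, the ethyl member one of -77.0 kcal/mol; the ethyl member's reaction energy is the lower of the two, by 17.0 kcal/mol. Run the ethyl member's reaction forwards and the acetyl member's backwards, on paper: the energy of that exchange is the ethyl member's reaction energy less the acetyl member's. On going from M06-2X/def2-TZVP to ωB97M-V/def2-TZVP the reaction energy of the acetyl member shifts by -4.7 kcal/mol, the one of the ethyl member by -3.6 kcal/mol: the difference goes from -18.1 kcal/mol to -17.0 kcal/mol, a change of 1.1 kcal/mol. For this class the count runs over 603 pairs, which draw on 487 reactions: 0.3 kcal/mol is the median size of a difference's change, 4.4 kcal/mol that of a reaction energy's shift; in eight pairs out of ten the change is 0.7 kcal/mol or less; for the 473 pairs that can be ranked at M06-2X/def2-TZVP, the ranking at ωB97M-V/def2-TZVP is the same in 445, reversed in none and too close to call in 28; the pairs counted for the class include this pair. If a further pair from the class is to be judged, the difference at M06-2X/def2-TZVP serves as the estimate at ωB97M-V/def2-TZVP, to within 0.7 kcal/mol eight times out of ten; of the 473 ranked pairs the ranking survives in 445; one reaction energy alone shifts by 4.4 kcal/mol in the median, at least double the 0.3 kcal/mol of a difference; the counts compare one setting with the other and give no verdict on either level. Carried over unchanged, this pair's difference would be off by 1.1 kcal/mol, outside the 0.7 kcal/mol allowed; the ethyl member stays the lower member, at M06-2X/def2-TZVP and at ωB97M-V/def2-TZVP.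

How often such an estimate holds was counted on some computed cases of the class; for further cases it may hold less often.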